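Let us start with what is on the board. The first reaction as drawn is `C=C[N:4]=[N+:6]=[N-:2].COC(=O)O[CH:3]=[C:8](C)C>>C=C[N:4]1[N:6]=[N:2][C@H:3](OC(=O)OC)[C:8]1(C)C`. The azide `C=C[N:4]=[N+:6]=[N-:2]` carries a vinyl group on N4. The alkene `COC(=O)O[CH:3]=[C:8](C)C` has two methyl groups on C8, and its C3 bears a methoxycarbonyloxy group, attached through an oxygen. In the second alkene, `COC[CH:3]=[C:8](C)C`, C8 again has its two methyl groups, and C3 bears a methoxymethyl group, attached through a methylene. The one change we have made therefore sits directly on C3, an atom that gains a bond. N2-C3 forms and N4-C8 forms in the same step, and a ring of five atoms closes in each product.

What might the structures alone suggest? The forecaster reasoned that the oxygen attached directly to C3 should raise the occupied frontier orbital of the alkene. It reasoned that a methylene would insulate the ether oxygen of the methoxymethyl group. It also reasoned that the orientation drawn, with C3 meeting N2, would temper the benefit of the directly attached oxygen. The forecaster expected the methoxycarbonyloxy member to have the lower barrier, and it guessed a size for that gap.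

The level is ωB97M-V/def2-TZVP//B3LYP-D3(BJ)/def2-SVP in the gas phase, the energies are given in electronic energy and a barrier is counted from the separated molecules, unless something else is named. The blind forecast that the methoxycarbonyloxy member would have the lower barrier does not hold: the barrier in electronic energy above the separated molecules at ωB97M-V/def2-TZVP//B3LYP-D3(BJ)/def2-SVP in the gas phase for the methoxymethyl member, 19.7 kcal/mol, is lower than that for the methoxycarbonyloxy member, 22.4 kcal/mol. On the size of the gap, the blind forecast of 2.0 kcal/mol for the gap by which the methoxycarbonyloxy member would lie below the other, both barriers taken in electronic energy above the separated molecules at ωB97M-V/def2-TZVP//B3LYP-D3(BJ)/def2-SVP in the gas phase, came out 4.7 kcal/mol too large. Between our two alkenes, the calculation finds that the barrier in electronic energy above the separated molecules at ωB97M-V/def2-TZVP//B3LYP-D3(BJ)/def2-SVP in the gas phase of the methoxymethyl member lies 2.7 kcal/mol below that of the methoxycarbonyloxy member.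

Now we go to the two transition states. For what comes next, by bond order is meant the Wiberg bond order in the IAO basis, at B3LYP-D3(BJ)/def2-SVP. The changed group stands on C3. The bond to ask about next is N2-C3. Here, and in the progress of both new bonds, the two members are about the same in the N2-C3 distance, the share of its change in bond order that N4-C8 has made and the share of its change in bond order that N2-C3 has made, all at the transition state. Then we turn to the bond at C8, with its two methyl groups, where N4-C8 at the transition state of the methoxymethyl member, 2.24 Å, is longer than that bond at the transition state of the methoxycarbonyloxy member, 2.20 Å. Looking inside the methoxycarbonyloxy member, N4-C8 at the transition state of the methoxycarbonyloxy member, 2.20 Å, is longer than N2-C3, 2.10 Å. Looking inside the methoxymethyl member, N2-C3 at the transition state of the methoxymethyl member, 2.13 Å, is shorter than N4-C8, 2.24 Å. As for the place of the saddle point along the path, the transition state is early in both members.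

Let us go on to where the step ends: the reaction energy in electronic energy between the separate, relaxed molecules of the two sides at ωB97M-V/def2-TZVP//B3LYP-D3(BJ)/def2-SVP in the gas phase for the methoxycarbonyloxy member, -31.2 kcal/mol, is higher than that for the methoxymethyl member, -32.3 kcal/mol. One last pair of barriers goes on the board: the barrier in electronic energy above the separated molecules at B3LYP-D3(BJ)/def2-SVP in the gas phase for the methoxymethyl member, 12.4 kcal/mol, is lower than that for the methoxycarbonyloxy member, 15.7 kcal/mol.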